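`C=[C:4]([C:6](N)=[O:7])[C:2](=C)N`

Let us start with the ring in which the bonds change. At the saddle point the reacting atoms C2, C4, C6 and O7 close a ring of four atoms, and everything we care about happens inside it.

We draw the reactant, `C=[C:4]([C:6](N)=[O:7])[C:2](=C)N`. C4 carries a methylene end, the amide carbon C6 and the vinylic carbon C2; O7 is the carbonyl oxygen on C6. The product is `C=[C:4]=[C:6](N)[O:7][C:2](=C)N`. Reading one drawing against the other, C4-C2 breaks and C2-O7 forms, so the aminovinyl group moves from carbon to oxygen. C6-O7 drops to a single bond. C6-C4 rises to a double bond, and C4 ends up with two cumulated double bonds. Two amino groups ride along, one on C2 and one on C6, and neither changes its partner.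

The saddle point and the minima on both sides of it were optimised at B3LYP-D3(BJ)/def2-SVP in the gas phase; every other level we bring in is a single point on those same structures. Before any energy goes on the board we fix our convention: unless something else is named, an energy here is an electronic energy at B3LYP-D3(BJ)/def2-SVP in the gas phase, and a barrier is counted from the minimum at the reactant end of the path.

Now the questions. How high is the climb through this four-membered ring? How much does that number move when we change the level and leave the structures alone? Which way does each change go?

We take the shifts in turn, beginning with the level that keeps the basis set of the optimisation. Here the calculation finds that in electronic energy in the gas phase, the change from B3LYP-D3(BJ)/def2-SVP to B3LYP/def2-SVP//B3LYP-D3(BJ)/def2-SVP moves the barrier, counted from the minimum at the reactant end of the path, by 0.6 kcal/mol, which counts as about the same. Next we go over to another level, and the calculation finds that in electronic energy in the gas phase, the change from B3LYP-D3(BJ)/def2-SVP to M06-2X/def2-TZVP//B3LYP-D3(BJ)/def2-SVP raises the barrier, counted from the minimum at the reactant end of the path, by 4.3 kcal/mol. For the remaining level, in electronic energy in the gas phase, the change from B3LYP-D3(BJ)/def2-SVP to ωB97M-V/def2-TZVP//B3LYP-D3(BJ)/def2-SVP raises the barrier, counted from the minimum at the reactant end of the path, by 2.4 kcal/mol.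

With the shifts on the board we can write the barriers themselves underneath, in the same order of levels. The calculation gives them side by side: with the saddle point and the minima on both sides kept as optimised at B3LYP-D3(BJ)/def2-SVP, the barrier in electronic energy above the minimum at the reactant end of the path in the gas phase comes to 88.4 kcal/mol at B3LYP-D3(BJ)/def2-SVP, 87.7 kcal/mol at B3LYP/def2-SVP, 92.7 kcal/mol at M06-2X/def2-TZVP and 90.8 kcal/mol at ωB97M-V/def2-TZVP.

What about the two ends of the path, the amide we started from and the product with its cumulated double bonds? For the optimisation level itself the calculation gives a reaction energy of 49.4 kcal/mol in electronic energy between the minima at the two ends of the path at B3LYP-D3(BJ)/def2-SVP in the gas phase. The single points then give a reaction energy of 47.7 kcal/mol in electronic energy between the minima at the two ends of the path at B3LYP/def2-SVP//B3LYP-D3(BJ)/def2-SVP in the gas phase. After that comes a reaction energy of 46.7 kcal/mol in electronic energy between the minima at the two ends of the path at M06-2X/def2-TZVP//B3LYP-D3(BJ)/def2-SVP in the gas phase. We close the column with a reaction energy of 48.6 kcal/mol in electronic energy between the minima at the two ends of the path at ωB97M-V/def2-TZVP//B3LYP-D3(BJ)/def2-SVP in the gas phase.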